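Between the two sides of `c1cncc(-c2ccc[c:5]([N:2]=[N+:3]=[N-:9])[n:8]2)c1>>c1cncc(-c2ccc[c:5]3[n:2][n:3][n:9][n:8]23)c1`, one bond has to be made, N8-N9, and none has to be broken. The step drawn here, read from left to right, is an azide-tetrazole ring closure.

The reactant, `[N-:9]=[N+:3]=[N:2][c:5]1cccc(-c2cccnc2)[n:8]1`, is a pyridine ring that bears two groups, one on each carbon flanking its ring nitrogen N8. On C5 sits the azide chain, with the atoms N2, N3 and N9 in a row, N2 attached to C5 and N9 at the free end. As drawn, N3 carries a positive formal charge and N9 a negative one. The other carbon next to N8 bears a second pyridine ring, joined at the position meta to its own ring nitrogen. The three remaining carbons of the azide-bearing ring carry hydrogen alone, and N8 itself bears no substituent in the reactant.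

The product, `c1cncc(-c2ccc[c:5]3[n:2][n:3][n:9][n:8]23)c1`, keeps every atom of the reactant, with one molecule on each side of the arrow, which makes the step an isomerisation. N9 is now bonded to N8, and this closes the chain that runs from C5 through N2, N3 and N9 to N8 into a ring. That new ring has five members, and it shares one edge with the six-membered ring of the starting pyridine. N8 now has three ring neighbours: C5, N9 and the carbon that bears the second pyridine ring. The formal charges of the azide are absent from the product as drawn, where every atom of the new ring is neutral.

C5-N2 and N3-N9 link the same atoms on both sides. In the reactant they are drawn as a single and a double bond, and in the product both are bonds of the new ring. The second pyridine ring stays outside the new ring, and it is drawn alike on both sides. The drawings fix which atoms end up bonded, and they leave open how far N8-N9 has come at any point between the two ends. The reacting atoms are C5, N2, N3, N9 and N8, and the one group next to them is the pyridine ring on the neighbouring carbon of N8.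

A bond's progress is the share made of its change in Wiberg bond order from end to end of the path; the energies, electronic, in the gas phase, at B3LYP-D3(BJ)/def2-SVP, count from the minimum at the reactant end of the path. The step has a barrier of 20.8 kcal/mol and a reaction energy of +3.2 kcal/mol. The saddle point has N8-N9 at 1.97 Å (bond order 0.47). The forming bond has come 39% of its way at the saddle point; the 382 steps of its class computed alike show a median of 36%, eight of ten between 23% and 39%: this step lies at the upper edge of that span, within a point of its end. Cut in two at their median reaction energy, +0.9 kcal/mol, these steps part so: the half with the lower reaction energies has its saddle points at a median of 25%, the other half at 38%: in this class the bonds have come less far at the saddle points of the steps with the lower reaction energies; this step is of the half with the higher reaction energies. The 87 classes computed alike, cut in three by their median reaction energies: in the most downhill third (-107.9 kcal/mol to -31.5 kcal/mol) the classes' saddle points lie at a median of 27%, in the middle third at 39%, in the third at the uphill end (-9.5 kcal/mol to +39.7 kcal/mol) at 51%; this step's class, at +0.9 kcal/mol, is of the last third; for related steps textbooks know this direction, the more downhill the earlier the saddle point, as the Hammond postulate. Eight of ten or more of the steps of this step's class keep within 13 points of its median; allow for as much on a next step of the class; less far the lower that next step's reaction energy. On the same geometries the more reliable ωB97M-V/def2-TZVP gives this step a reaction energy of -2.7 kcal/mol. In electronic energy the step is therefore downhill, not uphill. At ωB97M-V/def2-TZVP the median reaction energy for this step's class would be about -5 kcal/mol in place of +0.9 kcal/mol, so over half of the steps counted for it are downhill, not uphill.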